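Question: for the step `C[C:8]1=[C:3](c2cccc(F)c2)[CH2:5][O:7][S@@:4](=O)[CH2:9]1>>C[C:8]([C:3](c1cccc(F)c1)=[CH2:5])=[CH2:9].O=[S:4]=[O:7]`, follow the reaction from the reactant end of its path to the product end, and state where the transition state lies and whether the two breaking bonds change together or one after the other.

Answer: the ring of atoms in which the bonds change has six members, running C8, C3, C5, O7, S4, C9 and back to C8. In the reactant `C[C:8]1=[C:3](c2cccc(F)c2)[CH2:5][O:7][S@@:4](=O)[CH2:9]1`, a double bond joins C8 and C3; C8 carries the methyl group and C3 the fluorophenyl group. C5 and C9 are the two methylene carbons of the ring, C5 bonded to O7 and C9 bonded to S4. S4 also holds a second oxygen by a double bond, and this oxygen lies outside the ring. Two bonds break as drawn, C9-S4 and C5-O7, and the ring opens at both. On the product side, C9-C8 rises to a double bond, C3-C5 rises to a double bond, and C8-C3 drops to a single bond, which gives the diene `[CH2:9]=[C:8](C)[C:3](=[CH2:5])c1cccc(F)c1` with C5 and C9 as its two methylene ends. O7-S4 rises to a double bond, and S4 leaves with both of its oxygens as `O=S=O`.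

As drawn, from left to right, this step is a retro-hetero-Diels-Alder loss of sulfur dioxide from a sultine to a diene.

Two matters stay open for the path: the place of the transition state and the order of the two breaking bonds. Energies are given in electronic energy at B3LYP-D3(BJ)/def2-SVP in the gas phase, unless something else is named, and a barrier is counted from the minimum at the reactant end of the path. This step's numbers are for its exo transition state, which lies above the endo one. By bond order is meant the Wiberg bond order in the IAO basis, by charge the IAO charge.

Where does the transition state lie? The transition state lies at 40% of the stretch of the path in which the bonds change. In the calculation, the atoms to look at there are C9, S4, C5 and O7: at 40% of the stretch of the path in which the bonds change the electronic energy at B3LYP-D3(BJ)/def2-SVP in the gas phase is 19.4 kcal/mol above the minimum at the reactant end of the path, with C9-S4 at 2.32 Å (bond order 0.40), C5-O7 at 1.96 Å (0.40). How high does the path stand at this saddle point? The calculation gives a barrier of 19.4 kcal/mol in electronic energy above the minimum at the reactant end of the path at B3LYP-D3(BJ)/def2-SVP in the gas phase. Beside it stands a barrier of 24.7 kcal/mol in electronic energy above the minimum at the reactant end of the path at ωB97M-V/def2-TZVP//B3LYP-D3(BJ)/def2-SVP in the gas phase. Judged by how far the bond changes have come at the transition state, 55% on average (under 40% early, over 60% late), the transition state is central; the per cent of the stretch says where it lies on the way, which is another measure.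

Do the two breaking bonds change together or one after the other? Along the path C5-O7 and C9-S4 change together. Along the path the bonds change in one stage.

Then look once more at C9-S4 and C5-O7: at 97% of the stretch of the path in which the bonds change the electronic energy at B3LYP-D3(BJ)/def2-SVP in the gas phase is 10.4 kcal/mol above the minimum at the reactant end of the path, with C9-S4 at 2.78 Å (bond order 0.10), C5-O7 at 2.70 Å (0.04). At 97% of that stretch the path is not yet at its end: the energy there lies 3.6 kcal/mol above the minimum at the product end of the path. The whole step comes with a 6.8 kcal/mol reaction energy in electronic energy between the minima at the two ends of the path at B3LYP-D3(BJ)/def2-SVP in the gas phase.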